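Which bonds have to change in `[CH:2](=[CH2:3])COc1[c:8]cc([C@H]2Oc3c(C=C2)cc(OC)cc3)c(OC)c1C(=O)CCO>>c12c(C(CCO)=O)c(OC)c([C@H]3Oc4ccc(OC)cc4C=C3)c[c:8]1[C@H:2]([CH2:3])CO2`? One bond has to be made, C2-C8, and the drawing shows none broken. C3-C2 turns into a single bond. In kind, the step is a closure of a five-membered ring by an aryl radical onto an allyl group.

What sits on the reacting atoms? C8 is the ring carbon that carries the unpaired electron. One of its ring neighbours bears a hydrogen, and the other bears the oxygen that carries the allyl group. Beside that oxygen-bearing carbon stands the ring carbon with the ketone chain, which ends in a hydroxyl group. The oxygen is joined through a methylene group to C2, and C2 carries one hydrogen and C3. C2 and C8 thus belong to one molecule, and the new bond closes a ring through that oxygen. In the product, C3 is a methylene end with the unpaired electron, attached to C2 outside the new ring.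

A sceptic wants distances next. How far apart are C2 and C8 at the saddle, and what has happened to C3-C2 there? The computation returns C2-C8 of length 2.32 Å at the saddle, with a C3-C2 length of 1.34 Å in the transition state. What are those lengths to be compared with? The optimised structures beside it have C3-C2 measuring 1.32 Å in the path's first minimum and C3-C2 measuring 1.48 Å in the path's last minimum, alongside C2-C8 measuring 1.52 Å at the product end.

How large is the barrier, and where does the step end? The terms come first: gas-phase free energy (298 K, 1 atm, low modes after Grimme) is meant, counted from the minimum on the reactant side. Both geometries and energies stem from OrbMol v2, which is a neural network potential. For this step the computation shows a barrier of 3.0 kcal/mol. Closing the ring comes with a reaction energy that comes to -33.8 kcal/mol from the first minimum to the last. The path began from a single initial conformer. The potential mimics ωB97M-V in def2-TZVPD.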